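`O=[S@:7](c1ccco1)[O:3][CH2:1][C:6](Cl)=[CH2:2]`

A: The bonds change in a ring of five atoms: S7, O3, C1, C6 and C2. The step as drawn is `O=[S@:7](c1ccco1)[O:3][CH2:1][C:6](Cl)=[CH2:2]>>O=[S:7](c1ccco1)([CH2:2][C:6](Cl)=[CH2:1])=[O:3]`.

B: Name it.

A: As drawn, from left to right, this step is a [2,3] rearrangement of an allyl sulfinate to an allyl sulfone.

B: Then what must happen in that ring?

A: C2-S7 forms and C1-O3 breaks. Reading the two structures, C2-C6 drops to a single bond, C6-C1 rises to a double bond, and O3-S7 rises to a double bond. S7 keeps the furan ring and its other oxygen throughout, and chlorine stays on C6.

B: So chlorine sits on the carbon between the two allyl ends, and neither end carries it. Which of the two bonds changes first, and does the path stop at an intermediate on the way?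

A: The charges are IAO charges and the bond orders are of Wiberg's kind, in the IAO basis, at B3LYP-D3(BJ)/def2-SVP. The path has a single stage, and along the path C1-O3 changes before C2-S7.

B: How long are those bonds at the saddle point?

A: The breaking bond starts with a C1-O3 distance of 1.42 Å at the reactant end of the path. The optimised saddle point has lengths of 2.51 Å for C2-S7 and 2.02 Å for C1-O3 at the transition state. The new bond ends with a C2-S7 distance of 1.84 Å at the product end of the path.

B: How far has each come in bond order?

A: C1-O3 has covered 59% of the way to its product bond order at the transition state, and C2-S7 has covered 31% of the way to its product bond order. The two forming and breaking bonds have made 45% of their change in bond order on average, and the saddle point is central.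

B: Does O3 pick up charge as C1 lets it go?

A: The calculation starts from O3 with a charge of -0.56 e at the reactant end of the path and reaches O3 with a charge of -0.72 e at the transition state.

B: And the sulfur, which takes the new bond?

A: Here the values are S7 with a charge of 1.26 e at the reactant end of the path and S7 with a charge of 1.48 e at the transition state.

B: How high is the climb, then?

A: Unless something else is named, an energy here is an electronic energy at ωB97M-V/def2-TZVP on geometries from B3LYP-D3(BJ)/def2-SVP in the gas phase and a barrier is counted from the reactant at its lowest located minimum. The step has to pass a 39.0 kcal/mol barrier above the reactant at its lowest located minimum, in electronic energy at ωB97M-V/def2-TZVP//B3LYP-D3(BJ)/def2-SVP in the gas phase.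

B: And where does it end?

A: The calculation closes the step with a reaction energy of -10.0 kcal/mol between the reactant and the product, each at its lowest located minimum, in electronic energy at ωB97M-V/def2-TZVP//B3LYP-D3(BJ)/def2-SVP in the gas phase.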